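`CC(=O)[N-:2][N+:8](C)=[CH2:1].C[C:4]#[CH:7]>>CC(=O)[N:2]1[N:8](C)[CH2:1][C:4](C)=[CH:7]1`

`CC(=O)[N-:2][N+:8](C)=[CH2:1].COC[C:4]#[CH:7]>>COC[C:4]1=[CH:7][N:2](C(C)=O)[N:8](C)[CH2:1]1`

Each of the two reactions drawn here, read from left to right, is a 1,3-dipolar cycloaddition of an azomethine imine to an alkyne.

The single change between the two structures is the group on C4: the methyl member has a methyl group there, and the methoxymethyl member has a methylene carrying a methoxy group. That group sits directly on a reacting atom, as C4 gains a bond in the reaction. The alkyne is terminal in both members, with a hydrogen on C7; in the methyl member it is propyne. The azomethine imine is the same molecule in both. N2 carries an acetyl group and the formal negative charge. N8 carries a methyl group and the formal positive charge, and it is bonded to N2 and double-bonded to the methylene carbon C1. In both reactions two bonds form, C1-C4 and N2-C7, and no bond breaks. C1-N8 drops to a single bond, and C4-C7, a triple bond in the alkyne, becomes a double bond. Each product is a neutral five-membered ring made of N2, N8, C1, C4 and C7, with the two nitrogens bonded to each other. The acetyl group stays on N2, the methyl group on N8, and the changed group on C4.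

For either member a barrier is the height above the separated molecules; gaps of 1.0 kcal/mol or less are left uncalled; each structure is optimised at B3LYP-D3(BJ)/def2-SVP, and the harmonic frequencies are computed on it at the same level; the level B3LYP-D3(BJ)/def2-SVP and the gas phase apply to every barrier here; 298.15 K and 1 atm, ideal gas, are the conditions of the free energies; two freely moving molecules have become one body at the saddle point, which trades translation and rotation for vibration, and the free energy counts this trade where the electronic energy does not.

In electronic energy the barrier is 8.7 kcal/mol for the methyl member and 5.5 kcal/mol for the methoxymethyl member; the gap is 3.2 kcal/mol, and the lower barrier is the methoxymethyl member's.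

The methyl member comes to a barrier of 21.7 kcal/mol in free energy, the methoxymethyl member to one of 19.2 kcal/mol; the gap is 2.5 kcal/mol, and the lower barrier is the methoxymethyl member's.

With the change of the kind of energy the methyl member's barrier moves by +13.0 kcal/mol and the methoxymethyl member's by +13.7 kcal/mol; the gap, the methoxymethyl member's barrier less the methyl member's, goes from -3.2 kcal/mol to -2.5 kcal/mol: a move of 0.7 kcal/mol.

Among 150 counted pairs that 171 reactions of the class form, the sizes of the moves have these medians: 13.8 kcal/mol for a barrier, 0.6 kcal/mol for a gap; for eight of ten gaps the move is 1.0 kcal/mol or less; the order that is called in electronic energy, in 104 pairs, stands in free energy in 91, is turned round in none and is too close to call in 13; the class's count takes in this pair too.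

Where a further pair of the class comes in, the gap in free energy is estimated as the gap in electronic energy, plus or minus 1.0 kcal/mol in eight cases of ten; the barriers themselves move at least twice as far: 13.8 kcal/mol in the median against 0.6 kcal/mol; these numbers are on the change of the kind of energy alone, not on how true the harmonic treatment is.

The gap of this pair moves by 0.7 kcal/mol, which lies within the 1.0 kcal/mol that covers eight cases of ten; the order of the two holds, with the methoxymethyl member the lower in electronic energy as in free energy.

How often such an estimate holds was counted on some computed cases of the class; for further cases it may hold less often.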